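`CC(C)/[CH:3]=[S+:7]/[O-:8].C/[CH:2]=[CH:6]\C(F)(F)F>>CC(C)[C@@H:3]1[S:7][O:8][C@@H:2](C)[C@H:6]1C(F)(F)F`

`CC(C)/[CH:3]=[S+:7]/[O-:8].C/[CH:2]=[CH:6]\c1ccco1>>CC(C)[C@H:3]1[S:7][O:8][C@H:2](C)[C@@H:6]1c1ccco1`

Each of the two reactions drawn here, read from left to right, is a 1,3-dipolar cycloaddition of a sulfine (a thiocarbonyl oxide) to an alkene.

The sulfine stays the same in the trifluoromethyl member and the 2-furyl member: `CC(C)/[CH:3]=[S+:7]/[O-:8]` is a chain of C3, S7 and O8, with one hydrogen and an isopropyl group on C3, a double bond from C3 to S7, a formal plus charge on S7 and a formal minus charge on O8. The alkene has the same frame in both as well: a double bond between C2 and C6, one hydrogen on each of those carbons, and a methyl group on C2. Two new bonds form in each reaction: C3-C6 joins the carbon end of the sulfine to one alkene carbon, and O8-C2 joins its oxygen end to the other. C3-S7 drops to a single bond, C6-C2 drops to a single bond, and the formal charges are gone from the drawing. No bond breaks outright as drawn.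

The one group that changes is the group on C6. The trifluoromethyl member has a trifluoromethyl group there, in `C/C=C\C(F)(F)F`, and the 2-furyl member has a 2-furyl group, in `C/C=C\c1ccco1`, attached through the ring carbon next to the ring oxygen. In both, this group sits directly on a reacting atom, the carbon that takes the new bond to C3.

Each product is a saturated five-membered ring running C3, S7, O8, C2, C6 and back to C3. It carries the isopropyl group on C3, the methyl group on C2 and the varied group on C6, and the drawing fixes the configuration at all three of these carbons.

Electronic energy and the gas phase apply to every barrier here; no structure is optimised anew for either level: the geometries are those of B3LYP-D3(BJ)/def2-SVP; two barriers that lie 1.0 kcal/mol or less apart count as too close to call; either member's barrier starts from the separated molecules.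

The barriers at B3LYP-D3(BJ)/def2-SVP are 4.8 kcal/mol for the trifluoromethyl member and 7.8 kcal/mol for the 2-furyl member; the trifluoromethyl member's is the lower by 3.0 kcal/mol.

The trifluoromethyl member comes to a barrier of 15.8 kcal/mol at B3LYP-D3(BJ)/def2-TZVP, the 2-furyl member to one of 17.0 kcal/mol: the trifluoromethyl member has the lower barrier, by 1.2 kcal/mol.

Going from B3LYP-D3(BJ)/def2-SVP to B3LYP-D3(BJ)/def2-TZVP, the barrier of the trifluoromethyl member moves by +11.0 kcal/mol, that of the 2-furyl member by +9.2 kcal/mol: the gap (the 2-furyl member's barrier less the trifluoromethyl member's) goes from +3.0 kcal/mol to +1.2 kcal/mol and so moves by 1.8 kcal/mol.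

Over 436 counted pairs, made of 356 reactions of this class, a single barrier moves by a median of 9.1 kcal/mol, the gap of a pair by a median of 0.9 kcal/mol, signs left aside; eight of ten gaps stay within 1.5 kcal/mol; the order that is called at B3LYP-D3(BJ)/def2-SVP, in 297 pairs, stands at B3LYP-D3(BJ)/def2-TZVP in 243, is turned round in none and is too close to call in 54; this pair is among those counted.

Where a further pair of the class comes in, carry the gap over from B3LYP-D3(BJ)/def2-SVP to B3LYP-D3(BJ)/def2-TZVP unchanged and allow 1.5 kcal/mol, which covers eight cases of ten; against a gap's 0.9 kcal/mol, a barrier's own median move is 9.1 kcal/mol: twice as much or more; these numbers leave aside how near either level comes to the truth.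

With 1.8 kcal/mol, the move of this pair's gap lies beyond the allowance of 1.5 kcal/mol; and the order stands: the lower barrier is the trifluoromethyl member's at B3LYP-D3(BJ)/def2-SVP and at B3LYP-D3(BJ)/def2-TZVP.

How often such an estimate holds was counted on some computed cases of the class; for further cases it may hold less often.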